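`Fc1ccc([C@H:9]2[CH:2]=[CH:8][S:1]2)cc1`

The single change sits on C9: the 4-fluorophenyl member `Fc1ccc([C@H]2C=CS2)cc1` carries a 4-fluorophenyl group there, the 3,5-difluorophenyl member `Fc1cc(F)cc([C@H]2C=CS2)c1` a 3,5-difluorophenyl group, and the rest of the two molecules is drawn alike. The reaction, as drawn for the 4-fluorophenyl member, is `Fc1ccc([C@H:9]2[CH:2]=[CH:8][S:1]2)cc1>>Fc1ccc(/[CH:9]=[CH:2]/[CH:8]=[S:1])cc1`. Reading it from left to right, S1-C9 breaks and the ring opens. In the same step C2-C9 rises to a double bond, S1-C8 rises to a double bond, and C8-C2 drops to a single bond. The varied group stands directly on C9, an atom that gives up its bond to S1 and takes on double-bond character toward C2.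

What has to be known? Does a change on C9 touch the barrier at all, and by how much? Does the breaking bond stand at a different point in the transition state of each member? Where does each member end? The drawing answers none of these.

The barrier comes first, and any figure for it needs its convention: unless something else is named, barriers are counted from the reactant at its lowest located minimum and given in electronic energy, in the gas phase, at ωB97M-V/def2-TZVP//B3LYP-D3(BJ)/def2-SVP. Going from the 4-fluorophenyl member to the 3,5-difluorophenyl member raises the barrier in electronic energy above the reactant at its lowest located minimum at ωB97M-V/def2-TZVP//B3LYP-D3(BJ)/def2-SVP in the gas phase by 1.8 kcal/mol, from 21.6 kcal/mol to 23.4 kcal/mol.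

A barrier alone tells nothing about the saddle point itself, and each member's saddle point has to be inspected. The bond to ask about is the one on the changed carbon, S1-C9. Progress along a bond needs a yardstick: bond orders are Wiberg bond orders in the IAO basis, at B3LYP-D3(BJ)/def2-SVP. How far has S1-C9 gone at each saddle point? The share of its change in bond order that S1-C9 has made at the transition state of the 4-fluorophenyl member, 51%, and that at the transition state of the 3,5-difluorophenyl member, 50%, are about the same.

One bond's share leaves open where the saddle point stands on the path as a whole. In the calculation, the transition state is central in both members.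

And the far end of the path? The ring has opened to the chains `Fc1ccc(/C=C/C=S)cc1` and `Fc1cc(F)cc(/C=C/C=S)c1`, and a sceptic asks whether the two members finish apart. The reaction energy in electronic energy between the reactant and the product, each at its lowest located minimum at ωB97M-V/def2-TZVP//B3LYP-D3(BJ)/def2-SVP in the gas phase for the 4-fluorophenyl member, -7.1 kcal/mol, and that for the 3,5-difluorophenyl member, -6.2 kcal/mol, are about the same.

The last question concerns the method behind the geometries: how do the two barriers stand with that method alone? The barrier in electronic energy above the reactant at its lowest located minimum at B3LYP-D3(BJ)/def2-SVP in the gas phase for the 3,5-difluorophenyl member, 15.7 kcal/mol, is higher than that for the 4-fluorophenyl member, 14.0 kcal/mol.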